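`CO[C:9]1=[CH:1][C@@H:4]2[C:6](=O)[O:10][C@H:7]1[C:8](SC)=[C:2]2C>>CO[c:9]1[cH:1][cH:4][c:2](C)[c:8](SC)[cH:7]1.O=[C:6]=[O:10]`

`CO[C:9]1=[CH:1][C@@H:4]2[C:6](=O)[O:10][C@H:7]1[C:8](OC)=[C:2]2C>>CO[c:9]1[cH:1][cH:4][c:2](C)[c:8](OC)[cH:7]1.O=[C:6]=[O:10]`

Read from left to right, both reactions drawn here are of one class: each is a retro-Diels-Alder loss of carbon dioxide from the bicyclic adduct of a 2-pyrone and an alkyne.

The single change between the two structures is the group on C8: a methylthio group in the methylthio member, a methoxy group in the methoxy member. Everything else in the drawing is shared. Each starting material is a bicyclic lactone with bridgehead carbons C4 and C7, each carrying one hydrogen. Three two-atom bridges join these bridgeheads. One is C1 and C9, joined by a double bond, with a methoxy group on C9. Another is C2 and C8, also joined by a double bond, with a methyl group on C2. The third is the lactone bridge: C6, the carbonyl carbon, is bonded to C4, and O10 is bonded to C7. Two bonds break in each reaction, C4-C6 and C7-O10, and no new bond forms between atoms that were apart. C8 has no bond that breaks as drawn; it is bonded directly to C7, one end of the breaking C7-O10 bond. C6 and O10 leave with the carbonyl oxygen as carbon dioxide. The carbons C4, C1, C9, C7, C8 and C2 remain as a benzene ring, with the methoxy group on C9, the methyl group on C2 and the varied group on C8.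

The barriers are given in electronic energy, in the gas phase; either member's barrier starts from the reactant at its lowest located minimum; at 1.0 kcal/mol or less a gap counts as too close to call; each structure is the one optimised at B3LYP-D3(BJ)/def2-SVP, whatever the level of its energy. For the methylthio member the barrier at B3LYP-D3(BJ)/def2-SVP is 18.0 kcal/mol, for the methoxy member it is 16.2 kcal/mol; the methoxy member's is the lower by 1.8 kcal/mol. The barriers at ωB97M-V/def2-TZVP are 23.0 kcal/mol for the methylthio member and 21.1 kcal/mol for the methoxy member; the gap is 1.9 kcal/mol, and the lower barrier is the methoxy member's. The barriers move by +5.0 kcal/mol for the methylthio member and by +4.9 kcal/mol for the methoxy member between B3LYP-D3(BJ)/def2-SVP and ωB97M-V/def2-TZVP; the gap, the methoxy member's barrier less the methylthio member's, goes from -1.8 kcal/mol to -1.9 kcal/mol: a move of 0.1 kcal/mol. With 329 pairs of 247 reactions of this class counted, a single barrier moves by a median of 4.9 kcal/mol, the gap of a pair by a median of 0.2 kcal/mol, signs left aside; eight of ten gaps stay within 0.4 kcal/mol; the order that is called at B3LYP-D3(BJ)/def2-SVP, in 129 pairs, stands at ωB97M-V/def2-TZVP in 118, is turned round in none and is too close to call in 11; the class's count takes in this pair too. If a further pair of this class is in question, carry the gap over from B3LYP-D3(BJ)/def2-SVP to ωB97M-V/def2-TZVP unchanged and allow 0.4 kcal/mol, which covers eight cases of ten; a barrier by itself moves by 4.9 kcal/mol in the median, at least twice as far as a gap (0.2 kcal/mol); what is counted is what the change of level does to a pair's gap, not the error of either level. This pair's gap moves by 0.1 kcal/mol, within the allowance of 0.4 kcal/mol; the order of the two holds, with the methoxy member the lower at B3LYP-D3(BJ)/def2-SVP as at ωB97M-V/def2-TZVP.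

How often such an estimate holds was counted on some computed cases of the class; for further cases it may hold less often.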